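`C=C/[CH:9]=[N+:2](\C)[CH2-:7].C[C:3]#[C:8]C(F)(F)F>>C=C[C@H:9]1[N:2](C)[CH2:7][C:3](C)=[C:8]1C(F)(F)F`

`C=C/[CH:9]=[N+:2](\C)[CH2-:7].CS[C:8]#[C:3]C>>C=C[C@H:9]1[N:2](C)[CH2:7][C:3](C)=[C:8]1SC`

Taken from left to right as drawn, the one reaction is a 1,3-dipolar cycloaddition of an azomethine ylide to an alkyne and so is the other.

A single group separates the two reactions: at C8 of the alkyne, the trifluoromethyl member carries a trifluoromethyl group and the methylthio member a methylthio group. The left-hand side of each reaction holds two molecules. One of them, the ylide, is the same in both members: C9 bears a vinyl group and is double-bonded to N2, N2 bears a methyl group and a formal positive charge, and C7 is a methylene end with a formal negative charge. The other is the alkyne, with a methyl group on C3. The right-hand side holds one molecule, a five-membered ring of C9, N2, C7, C3 and C8 that carries no formal charges. Two bonds are new in both members: C9-C8 and C7-C3. C9-N2 drops to a single bond, and C8-C3, a triple bond on the left-hand side, is a double bond on the right-hand side. No link between two atoms is gone. On each side the varied group is bonded directly to C8, an atom whose bonds change: an alkyne carbon on the left-hand side, a ring carbon on the right-hand side.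

Both reaction energies are defined alike: the difference between the separate, relaxed molecules of the two sides, with the left-hand side subtracted; structures are not part of the comparison: reactants and products are the gas-phase ones in both media; a difference of 1.0 kcal/mol or less is too close to call; above that, the lower reaction energy is the more negative or less positive one; the reaction energies compared are electronic ones, from the single level B3LYP-D3(BJ)/def2-SVP.

In the gas phase the trifluoromethyl member shows a reaction energy of -81.4 kcal/mol, the methylthio member one of -78.1 kcal/mol, so that the trifluoromethyl member lies 3.3 kcal/mol lower.

The trifluoromethyl member's reaction energy in a conductor-like polarizable continuum model of toluene amounts to -79.3 kcal/mol, the methylthio member's to -75.6 kcal/mol: a difference of 3.7 kcal/mol, and the trifluoromethyl member lies lower.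

The difference, the methylthio member's reaction energy less the trifluoromethyl member's, is what a formal exchange would cost or give: the methylthio member's reaction forwards together with the trifluoromethyl member's backwards.

The shifts from the gas phase to the conductor-like model of toluene are +2.1 kcal/mol (the trifluoromethyl member) and +2.5 kcal/mol (the methylthio member); that takes the difference from +3.3 kcal/mol to +3.7 kcal/mol: a change of 0.4 kcal/mol.

In this class, where 545 pairs of 374 reactions are counted, 0.4 kcal/mol is the median size of a difference's change, 2.3 kcal/mol that of a reaction energy's shift; in eight pairs out of ten the change is 0.8 kcal/mol or less; of 468 pairs with a lower member in the gas phase, that member is still the lower in the conductor-like model of toluene in 462, the other one in none, and the call is too close in 6; this pair was itself counted.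

For one more pair from the class, no correction is applied: the difference in the gas phase is taken over in the conductor-like model of toluene, and eight times out of ten that misses by 0.8 kcal/mol or less; of the 468 ranked pairs the ranking survives in 462; the 0.4 kcal/mol of a difference compares with 2.3 kcal/mol for a reaction energy on its own: at least double; what is measured is the change of medium, not the error of the continuum model.

Held against that rule, this pair's difference changes by 0.4 kcal/mol, within the rule's 0.8 kcal/mol; in the gas phase as in the conductor-like model of toluene, the lower reaction energy belongs to the trifluoromethyl member.

How often such an estimate holds was counted on some computed cases of the class; for further cases it may hold less often.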